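`C[C:2](=[O:6])/[C:9](N)=[C:1](\C)N`

The bonds to be made and reworked are C1-O6, C9-C1, C9-C2 and C2-O6, in the reaction `C[C:2](=[O:6])/[C:9](N)=[C:1](\C)N>>C[C:2]1=[C:9](N)[C@:1](C)(N)[O:6]1`. A carbon-oxygen bond forms, a carbon-carbon single bond becomes a double bond, a carbon-carbon double bond becomes a single bond and a carbon-oxygen double bond becomes a single bond: this pattern the step shares with the other members of its class, steps that start from one molecule, all from a public data set, all recomputed alike. For the class it counts which bonds change and which of them share an atom, nothing else in the molecule; no member has more than 9 non-hydrogen atoms. The starting material is an open-chain ketone with a backbone of five carbons and two amino groups. C2 is the carbonyl carbon: it carries a methyl group and the oxygen O6, and it is joined to C9. C9 carries one amino group and is double-bonded to C1, which carries the other amino group and a second methyl group. As drawn, the double bond has the acetyl group and the methyl group of C1 on the same side. The carbonyl oxygen swings round onto the far end of that double bond, and C1-O6 forms as the one new bond. C9-C1 drops to a single bond, C9-C2 rises to a double bond, and C2-O6 drops to a single bond. At the saddle point the reacting atoms form a ring of four atoms. The product is an oxete, a four-membered ring with one oxygen and a new ring double bond. C1 now bears O6, a methyl group and an amino group and is drawn as one stereoisomer, and C2 bears O6 and its methyl group. The geometries come from B3LYP-D3(BJ)/def2-SVP; the barriers, electronic energies in the gas phase, count from the minimum at the reactant end of the path. 39.4 kcal/mol at B3LYP-D3(BJ)/def2-SVP, 36.8 kcal/mol at ωB97M-V/def2-TZVP: this step's barrier moves by -2.6 kcal/mol between the two. Eight of ten of the 123 steps of its class computed alike show a move between -4.3 kcal/mol and -0.6 kcal/mol, with a median of -2.1 kcal/mol: this step lies inside that span. Here the allowance outweighs the class's median move, -2.1 kcal/mol; what carries over to a next step computed alike is the barrier at B3LYP-D3(BJ)/def2-SVP plus the class's median, with an allowance of 2.2 kcal/mol, as an estimate of the barrier at ωB97M-V/def2-TZVP: in the class itself that held for eight of ten or more of the steps. This step's own barriers, 39.4 kcal/mol at B3LYP-D3(BJ)/def2-SVP and 36.8 kcal/mol at ωB97M-V/def2-TZVP, differ by 2.6 kcal/mol; once the median is added the distance is 0.5 kcal/mol (the sum: 37.3 kcal/mol): within the allowance. This step is itself among the 123 steps counted.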